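`C[C:2]1(C)[CH2:6][O:3][C@@H:9]1N`

Take the bonds that have to be made and broken, and read them off the labels C2, C6, O3 and C9 in this reaction: `C[C:2]1(C)[CH2:6][O:3][C@@H:9]1N>>C[C:2](C)=[CH:9]N.[O:3]=[CH2:6]`. The steps classed with this one are steps that start from one molecule, taken from two public data sets and computed anew; they share one pattern of bonds with it: a carbon-carbon bond breaks, a carbon-oxygen bond breaks, a carbon-carbon single bond becomes a double bond and a carbon-oxygen single bond becomes a double bond. The sorting looks at the changing bonds and at which of them share an atom, at nothing beyond in the molecule; the members hold up to 9 non-hydrogen atoms. What are you looking at on the left? You have one molecule, an oxetane: a four-membered ring of C2, C6, O3 and C9, with O3 as its only oxygen atom. What sits on those ring atoms? C2 bears two methyl groups, and with its two ring bonds that leaves it no hydrogen. C6 is a methylene group standing between C2 and O3. C9 bears one hydrogen and an amino group, and it is the stereocentre of the drawing. Which ring bonds are lost? C2-C6 breaks, and C9-O3 breaks in the same step. These are opposite edges of the ring, so one molecule becomes two. What is new on the right? C2-C9 rises to a double bond, and the amino group now stands on a carbon of that double bond. C6-O3 rises to a double bond as well, and O3 now bears C6 alone: the second product is formaldehyde. And the saddle point between the two ends? There the reacting atoms form a ring of four atoms. The geometries come from B3LYP-D3(BJ)/def2-SVP; the barriers, electronic energies in the gas phase, count from the minimum at the reactant end of the path. From M06-2X/def2-TZVP to ωB97M-V/def2-TZVP this step's barrier goes from 47.5 kcal/mol to 47.4 kcal/mol: by -0.1 kcal/mol. Over 99 steps of the class, computed alike, that change has a median of -0.9 kcal/mol; its middle eight tenths run from -1.5 kcal/mol to +0.7 kcal/mol: this step lies inside that span. A median move of -0.9 kcal/mol is less than the scatter around it: the allowance counts for more than the median; for a next step of this class computed alike, add the class's median to its barrier at M06-2X/def2-TZVP and allow 1.6 kcal/mol either way for the barrier at ωB97M-V/def2-TZVP: the sum lay that near in eight of ten or more of the steps counted. Left as it stands, this step's 47.5 kcal/mol at M06-2X/def2-TZVP lies 0.1 kcal/mol from its barrier at ωB97M-V/def2-TZVP; once the median is added the distance is 0.8 kcal/mol (the sum: 46.6 kcal/mol): within the allowance; for this one step adding the median widens the miss. This step is one of the 99 steps counted.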